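Which bonds change in the step `N#CC[N:8]=[N+:4]=[N-:7].C/[CH:9]=[CH:2]\C#N>>C[C@H:9]1[N:7]=[N:4][N:8](CC#N)[C@H:2]1C#N`, and what barrier does the calculation give for it?

N8-C2 and N7-C9 have to be made, and these are the two bonds that form. N8-N4 drops to a single bond, and C2-C9 drops to a single bond. No atom leaves: every atom of the two reactants reappears in the one product.

Take the partners in turn. In `N#CC[N:8]=[N+:4]=[N-:7]` a chain of three nitrogens ends in N8, which carries the cyanomethyl group, and in N7, which carries nothing further. N4 stands in the middle of the chain with a formal plus charge, N7 bears a formal minus charge, and N8-N4 and N4-N7 are both drawn as double bonds. In `C/[CH:9]=[CH:2]\C#N` the double bond is C2-C9: C9 carries the methyl group, C2 carries the cyano group, and these two groups are drawn cis.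

The labels fix which end goes to which carbon. N8, the nitrogen with the cyanomethyl group, is joined to C2, the carbon with the cyano group. N7 is joined to C9, the carbon with the methyl group.

The product `C[C@H:9]1[N:7]=[N:4][N:8](CC#N)[C@H:2]1C#N` is a ring of five atoms, running C9, N7, N4, N8, C2 and back to C9. Its formal charges are gone, its one double bond is N4-N7, and the methyl and cyano groups on the ring are drawn cis. The cyanomethyl group stays on N8, and the methyl group and both cyano groups come through the step with their own bonds as drawn in the reactants.

Both new bonds belong to this one step, which has a single saddle point between the complex of the two partners and the product. At the saddle point N8, N4, N7, C9 and C2 form a ring of five atoms.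

Energies are electronic, at B3LYP-D3(BJ)/def2-SVP; the barrier is counted from the complex of the two partners; each number in a solvent rests on single points at the gas-phase geometries and is set against the gas phase; 0.5 kcal/mol or less counts as about the same. For this saddle point the calculation finds a barrier of 21.3 kcal/mol in the gas phase. In acetonitrile the conductor-like model lowers the barrier by 1.1 kcal/mol and SMD lowers it by 1.6 kcal/mol. In toluene the conductor-like model lowers the barrier by 0.6 kcal/mol and SMD lowers it by 0.6 kcal/mol. In the conductor-like model the barrier comes out about the same in acetonitrile and in toluene: 0.5 kcal/mol apart. The charges are IAO charges. The labelled atoms are the three nitrogens N8, N4 and N7 and the two carbons C2 and C9 of the double bond, and at them N8-C2 and N7-C9 form, N8-N4 and C2-C9 drop to single bonds, and N4-N7 is drawn double on both sides. The labelled atoms bear 0.32 e less charge, whatever its sign, at the transition state than at the reactant end of the path. Take 100 steps computed alike whose labelled atoms bear over 0.10 e less charge, signs aside, at the transition state: acetonitrile in the conductor-like model lowers the barrier in 31 of them, leaves it about the same in 36 and raises it in 33; this step is among the 31 with the lower barrier; in SMD acetonitrile lowers this step's barrier.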